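`c1coc([C:4](/[CH:5]=[CH:6]\[CH:7]=[CH2:8])=[CH2:2])c1>>c1coc([C:4]2=[CH:5][CH:6]=[CH:7][CH2:8][CH2:2]2)c1`

`OC[C:4](/[CH:5]=[CH:6]\[CH:7]=[CH2:8])=[CH2:2]>>OC[C:4]1=[CH:5][CH:6]=[CH:7][CH2:8][CH2:2]1`

Read from left to right, both reactions drawn here are of one class: each is a 6 pi electrocyclic ring closure.

The 2-furyl member and the hydroxymethyl member share one open chain of six carbon atoms, running C2, C4, C5, C6, C7, C8, in which three double bonds alternate with two single bonds. The double bonds lie at C4-C2, C6-C5 and C8-C7, and both chain ends, C2 and C8, are methylene carbons. In both reactions C8-C2 forms, joining the two chain ends and closing a ring, and no bond breaks. C4-C2, C6-C5 and C8-C7 each drop to a single bond, while C5-C4 and C7-C6 each rise to a double bond. The one group that is changed sits on C4. In the 2-furyl member it is a furan ring bound through the carbon beside its oxygen; in the hydroxymethyl member it is a methylene carbon bearing a hydroxyl group. C4 itself forms no new bond; it stands next to C2, which gains the new bond. Each product is a cyclohexadiene with six carbons in its ring. In each, the ring double bonds lie at C5-C4 and C7-C6, and C4 still bears the group of its member.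

No lower barrier is named where the two lie within 1.0 kcal/mol; a barrier means, for both members, the height above the reactant at its lowest located minimum; the kind of energy and the medium stay the same throughout: electronic energy, in the gas phase; the geometries come from B3LYP-D3(BJ)/def2-SVP for both levels.

The barriers at B3LYP-D3(BJ)/def2-SVP are 23.8 kcal/mol for the 2-furyl member and 26.0 kcal/mol for the hydroxymethyl member; the 2-furyl member's is the lower by 2.2 kcal/mol.

At ωB97M-V/def2-TZVP the calculation gives 27.5 kcal/mol for the 2-furyl member and 27.8 kcal/mol for the hydroxymethyl member, a gap of 0.3 kcal/mol: too close to call.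

With the change of level the 2-furyl member's barrier moves by +3.7 kcal/mol and the hydroxymethyl member's by +1.8 kcal/mol; taken as the hydroxymethyl member's barrier less the 2-furyl member's, the gap is +2.2 kcal/mol at B3LYP-D3(BJ)/def2-SVP and +0.3 kcal/mol at ωB97M-V/def2-TZVP, a move of 1.9 kcal/mol.

Over 108 counted pairs, made of 88 reactions of this class, a barrier's move has a median size of 2.4 kcal/mol, a gap's move one of 0.7 kcal/mol, and eight of ten gaps move by no more than 1.4 kcal/mol; of the 74 pairs whose gap is called at B3LYP-D3(BJ)/def2-SVP, the order is kept at ωB97M-V/def2-TZVP by 47, turned round by none and too close to call for 27; the count holds this pair too.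

With a further pair of the class in view, the estimate of the gap at ωB97M-V/def2-TZVP is the gap at B3LYP-D3(BJ)/def2-SVP, to within 1.4 kcal/mol in eight cases of ten; a single barrier is another matter: its median move, 2.4 kcal/mol, is at least twice the gap's, 0.7 kcal/mol; how true either level is lies outside these numbers.

For this pair the gap's move is 1.9 kcal/mol: beyond the 1.4 kcal/mol of eight in ten; the order of the two is called at B3LYP-D3(BJ)/def2-SVP and too close to call at ωB97M-V/def2-TZVP.

How often such an estimate holds was counted on some computed cases of the class; for further cases it may hold less often.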